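I read the drawing first. The pentafluorophenyl member runs as `[CH2:6]=[NH+:8][CH2-:3].C[C:2]#[C:9]c1c(F)c(F)c(F)c(F)c1F>>C[C:2]1=[C:9](c2c(F)c(F)c(F)c(F)c2F)[CH2:3][NH:8][CH2:6]1`. The 4-chlorophenyl member runs as `[CH2:6]=[NH+:8][CH2-:3].C[C:2]#[C:9]c1ccc(Cl)cc1>>C[C:2]1=[C:9](c2ccc(Cl)cc2)[CH2:3][NH:8][CH2:6]1`. C3 and C6 are the two methylene ends of the three-atom partner, with N8 between them. C2 carries a methyl group in both members. C9 carries the aryl ring. Two bonds form, C6-C2 and C3-C9. The product ring has five members. The one change is that aryl ring. It stands directly on C9, an atom that gains a bond.

The forecaster reasoned that an electron-poor alkyne would meet the ylide with a lower barrier. It reasoned that five fluorines would withdraw charge from the triple bond and pull down its empty orbital far more than one chlorine. It expected C9 to become a better partner for the C3 end. The forecaster expected the pentafluorophenyl alkyne to have the lower barrier. The forecaster judged that the complex of that alkyne would itself be somewhat stabilized. It expected a gap of moderate size.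

I fix the setting now. The setting, unless another is named: electronic energy, ωB97M-V/def2-TZVP//B3LYP-D3(BJ)/def2-SVP, the gas phase, with a barrier measured from the complex of the two partners. Now the order of the two members. The blind forecast that the pentafluorophenyl member would have the lower barrier holds: the barrier in electronic energy above the complex of the two partners at ωB97M-V/def2-TZVP//B3LYP-D3(BJ)/def2-SVP in the gas phase for the pentafluorophenyl member, 4.3 kcal/mol, is lower than that for the 4-chlorophenyl member, 5.7 kcal/mol. In the calculation, the barrier in electronic energy above the complex of the two partners at ωB97M-V/def2-TZVP//B3LYP-D3(BJ)/def2-SVP in the gas phase of the 4-chlorophenyl member lies 1.4 kcal/mol above that of the pentafluorophenyl member. The size of that gap comes next. The blind forecast of 3.0 kcal/mol for the gap by which the pentafluorophenyl member would lie below the other, both barriers taken in electronic energy above the complex of the two partners at ωB97M-V/def2-TZVP//B3LYP-D3(BJ)/def2-SVP in the gas phase, came out 1.6 kcal/mol too large, which counts as a hit.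

I go to the transition states. The aryl ring sits on C9. The bond I ask about is C3-C9. C3-C9 at the transition state of the 4-chlorophenyl member, 2.60 Å, is shorter than that bond at the transition state of the pentafluorophenyl member, 2.64 Å.

Then I look inside each member and set its two new bonds side by side. C3-C9 at the transition state of the pentafluorophenyl member, 2.64 Å, is longer than C6-C2, 2.42 Å. C3-C9 at the transition state of the 4-chlorophenyl member, 2.60 Å, is longer than C6-C2, 2.40 Å.

Now C6-C2, on the carbon with the methyl group, and the progress of both bonds. I fix one term here. By bond order is meant the Wiberg bond order in the IAO basis, at B3LYP-D3(BJ)/def2-SVP. Across the pair, the two members are about the same in the C6-C2 distance, the mean share of their change in bond order that the two forming bonds have made and the synchronicity, all at the transition state.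

Where on the path do the two saddle points sit? The transition state is early in both members.

Where does the step end? The reaction energy in electronic energy between the minima at the two ends of the path at ωB97M-V/def2-TZVP//B3LYP-D3(BJ)/def2-SVP in the gas phase for the pentafluorophenyl member, -83.1 kcal/mol, and that for the 4-chlorophenyl member, -82.2 kcal/mol, are about the same.

I take one last look at the barriers, at the level of the geometries. For the first ring I have a barrier for the pentafluorophenyl member of 3.1 kcal/mol in electronic energy above the complex of the two partners at B3LYP-D3(BJ)/def2-SVP in the gas phase. For the second I have a barrier for the 4-chlorophenyl member of 4.4 kcal/mol in electronic energy above the complex of the two partners at B3LYP-D3(BJ)/def2-SVP in the gas phase.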